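`C[C:7](Cl)=[C:6]=O.CC(Cl)=[C:1]=[O:3]`

Start with what sits on the reacting atoms. Both molecules are the same ketene, `CC(Cl)=C=O`: a chain of carbon, carbon and oxygen joined by two double bonds, with a methyl group and a chlorine on the outer carbon. The central carbon carries no substituent, and its two double bonds are all it has. The labels tell the two copies apart: in one, the outer carbon is C7 and the central carbon is C6; in the other, the central carbon is C1 and its oxygen is O3. The reaction as drawn is `C[C:7](Cl)=[C:6]=O.CC(Cl)=[C:1]=[O:3]>>C/C(Cl)=[C:1]1\[C@@:7](C)(Cl)[C:6](=O)[O:3]1`. The step drawn here, read from left to right, is a [2+2] cycloaddition of two ketenes to a 4-alkylidene beta-lactone (the diketene type).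

The C7 ketene reacts through its carbon-carbon double bond, and the C1 ketene reacts through its carbon-oxygen double bond. Two bonds form. The substituted carbon C7 bonds to the central carbon C1 of the other molecule, which gives the new bond C7-C1. The central carbon C6 bonds to the oxygen O3 of the other molecule, which gives the new bond C6-O3. C7-C6 drops to a single bond, and C1-O3 drops to a single bond. The oxygen on C6 stays double-bonded to it, and the outer carbon of the C1 ketene, with its methyl group and chlorine, stays double-bonded to C1. The product has a new four-membered ring of C1, C7, C6 and O3. In that ring, C6 is a carbonyl carbon, C1 bears the exocyclic double bond, and C7 holds the methyl group and the chlorine as a stereocentre.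

Both barriers are electronic energies in the gas phase, counted from the separated molecules, on geometries from B3LYP-D3(BJ)/def2-SVP. This step's barrier is 14.4 kcal/mol at B3LYP-D3(BJ)/def2-SVP and 17.5 kcal/mol at ωB97M-V/def2-TZVP: it moves by +3.1 kcal/mol. The class's own record, 266 steps computed alike: a median move of +2.4 kcal/mol, eight of ten from +0.7 kcal/mol to +3.4 kcal/mol: this step lies inside that span. For a next step of this class computed alike: add the class's median to the barrier at B3LYP-D3(BJ)/def2-SVP and allow for 1.7 kcal/mol: so near the sum came to the barrier at ωB97M-V/def2-TZVP in eight of ten or more of these steps. This step's own sum, 16.8 kcal/mol, misses its barrier at ωB97M-V/def2-TZVP by 0.7 kcal/mol: within the allowance.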